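Start at the reactant end of the path: two separate molecules, with every bond as drawn. Here is the reaction you have in front of you: `N#Cc1cccc([N:8]=[N+:7]=[N-:3])c1.O=C1OC(=O)[CH:9]=[CH:6]1>>N#Cc1cccc([N:8]2[N:7]=[N:3][C@@H:9]3C(=O)OC(=O)[C@H:6]23)c1`.

The step drawn here, read from left to right, is a 1,3-dipolar cycloaddition of an azide to an alkene.

Read the azide `N#Cc1cccc([N:8]=[N+:7]=[N-:3])c1` along its chain. That chain runs N8, N7, N3, with N8 bonded to a benzene ring that also carries a cyano group, and with N3 at the free end. As drawn, N7 bears a positive formal charge and N3 a negative one. Now turn to the alkene `O=C1[CH:6]=[CH:9]C(=O)O1`. Here C6 and C9 are joined by a double bond, and each is bonded to a carbonyl carbon of a five-membered ring, which has an oxygen between its two carbonyl carbons.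

Compare both with the product `N#Cc1cccc([N:8]2[N:7]=[N:3][C@@H:9]3C(=O)OC(=O)[C@@H:6]32)c1`. Two bonds form, N8-C6 and N3-C9, so a new five-membered ring closes, made of N8, N7, N3, C9 and C6. You can see that C6-C9 drops to a single bond, and N8-N7 drops to a single bond. In the product, N7 and N3 are joined by a double bond, C6 and C9 each carry a hydrogen, and the two rings share C6 and C9.

Two conventions go with the numbers from here on. First, what follows is electronic energy at B3LYP-D3(BJ)/def2-SVP in the gas phase, with each barrier counted from the complex of the two partners, wherever nothing else is named. Second, bond orders are Wiberg bond orders in the IAO basis and charges are IAO charges.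

Keep your eye on the pairs N8 and C6, N3 and C9. In the calculation, 4% into the stretch of the path in which the bonds change, the electronic energy at B3LYP-D3(BJ)/def2-SVP in the gas phase stands at 7.0 kcal/mol above the complex of the two partners; N8-C6 is 2.50 Å long (bond order 0.06), N3-C9 is 2.65 Å long (0.05).

Where does the transition state lie? The transition state comes at 52% of the stretch of the path in which the bonds change.

How high is the barrier there? The calculation gives an 18.4 kcal/mol barrier above the complex of the two partners, in electronic energy at B3LYP-D3(BJ)/def2-SVP in the gas phase. Beside it stands a 22.4 kcal/mol barrier above the complex of the two partners, in electronic energy at ωB97M-V/def2-TZVP//B3LYP-D3(BJ)/def2-SVP in the gas phase.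

Do N8-C6 and N3-C9 change together, or one after the other? Along the path N3-C9 and N8-C6 change together.

By what point has each of them made half of its change? N8-C6 has made half of its change by 59% of the stretch of the path in which the bonds change, and N3-C9 has made half of its change by 58% of that stretch.

Which of the two has come further at the transition state? At the transition state, N3-C9 and N8-C6 are about equally far along.

And how far have the bond changes come there on average? Judged by how far the bond changes have come at the transition state, 40% on average (under 40% early, over 60% late), the transition state is central; the per cent of the stretch says where it lies on the way, which is another measure.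

The path has a single stage.

Now return to N8-C6 and N3-C9 once again. On the computed path, 96% into the stretch of the path in which the bonds change, the electronic energy at B3LYP-D3(BJ)/def2-SVP in the gas phase stands at 5.6 kcal/mol below the complex of the two partners; N8-C6 is 1.58 Å long (bond order 0.88), N3-C9 is 1.58 Å long (0.91).

The point at 96% of that stretch is not the path's end: its energy stands 9.2 kcal/mol above the minimum at the product end of the path. The calculation puts the step at a reaction energy that comes to -14.8 kcal/mol between the minima at the two ends of the path, in electronic energy at B3LYP-D3(BJ)/def2-SVP in the gas phase.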